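Take the groups on and next to the reacting atoms, as you read them off this drawing: `C[C@@]1(C2CC2)C[C@:5]2(C)[N:3]=[CH:9][C@H:8]1[N:2]=[N:7]2>>C[C@@]1(C2CC2)C[C:5](C)=[N:3][CH:9]=[CH:8]1.[N:2]#[N:7]`. As drawn, from left to right, this step is a retro-Diels-Alder loss of dinitrogen from the bicyclic adduct of an azine and an alkene.

What sits at C5? A methyl group, and its other neighbours are N3, N7 and a ring methylene. And at C8? One hydrogen, with N2, C9 and a ring carbon as neighbours; that ring carbon bears a methyl group and a cyclopropyl group. This carbon and the methylene form one two-atom bridge between C5 and C8. N3 and C9, joined by a double bond, form another, and N2 and N7, also joined by a double bond, form the third.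

Which bonds must go? C5-N7 breaks and N2-C8 breaks: two bonds. N2 and N7 leave as dinitrogen, `[N:2]#[N:7]`, and N7-N2 rises to a triple bond. What is new in `C[C:5]1=[N:3][CH:9]=[CH:8][C@](C)(C2CC2)C1`? It has a six-membered ring holding N3. C5-N3 rises to a double bond, C9-N3 drops to a single bond, and C8-C9 rises to a double bond.

Gas phase, electronic energies, barriers from the reactant at its lowest located minimum; the geometries come from B3LYP-D3(BJ)/def2-SVP. +1.2 kcal/mol: by so much this step's barrier moves from M06-2X/def2-TZVP, 11.3 kcal/mol, to ωB97M-V/def2-TZVP, 12.5 kcal/mol. Its class, 376 steps computed alike, has a median of +1.3 kcal/mol for that change, with eight of ten from +1.2 kcal/mol to +1.5 kcal/mol: this step lies at the lower edge of that span. For a next step computed alike expect the barrier at ωB97M-V/def2-TZVP within 0.2 kcal/mol of its barrier at M06-2X/def2-TZVP plus the class's median: in the class itself that held for eight of ten or more of the steps. Taken as it is, this step's barrier at M06-2X/def2-TZVP misses the one at ωB97M-V/def2-TZVP by 1.2 kcal/mol; once the median is added the distance is 0.1 kcal/mol (the sum: 12.6 kcal/mol): within the allowance. The 376 steps counted include this step.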